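I start with what is drawn. The hydroxy member is `[O:3]=[C:4]([NH:2]O)/[C:9](O)=[CH:5]\O` and the methyl member is `C[NH:2][C:4](=[O:3])/[C:9](O)=[CH:5]\O`. Both have N2 on the carbonyl carbon C4. C4 is joined to C9, and C9 carries a hydroxy group and a double bond to C5. C5 carries a hydroxy group as well. One thing varies: the group on N2, a hydroxy group in one member and a methyl group in the other.

Now the reaction. I write it out for the hydroxy member: `O/[CH:5]=[C:9](/O)[C:4](=[O:3])[NH:2]O>>O[CH:5]([C:9](O)=[C:4]=[O:3])[NH:2]O`. N2-C5 forms and N2-C4 breaks. C9-C5 drops to a single bond and C4-C9 rises to a double bond. N2 is therefore a reacting atom on both counts. The varied group sits directly on it. That is my starting point.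

What should such a change do? The forecaster argued that a methyl group on N2 would leave a strong amide bond to C4. It reasoned that the oxygen on N2 would pull on the nitrogen lone pair and weaken N2-C4 in the reactant. It thought that the oxygen lone pair would also help N2-C5 form. The forecaster judged the weakening of N2-C4 to be the main effect. The forecaster expected the hydroxy member to have the lower barrier. It guessed a size for the gap between the two barriers.

Now the energies. Barriers are counted from the minimum at the reactant end of the path; unless something else is named they are given in electronic energy, in the gas phase, at ωB97M-V/def2-TZVP//B3LYP-D3(BJ)/def2-SVP. Concerning the direction of the effect, the blind forecast that the hydroxy member would have the lower barrier holds: the barrier in electronic energy above the minimum at the reactant end of the path at ωB97M-V/def2-TZVP//B3LYP-D3(BJ)/def2-SVP in the gas phase for the methyl member, 61.5 kcal/mol, is higher than that for the hydroxy member, 51.7 kcal/mol. As for its size, the blind forecast of 3.0 kcal/mol for the gap by which the hydroxy member would lie below the other, both barriers taken in electronic energy above the minimum at the reactant end of the path at ωB97M-V/def2-TZVP//B3LYP-D3(BJ)/def2-SVP in the gas phase, came out 6.8 kcal/mol too small. In the calculation, the barrier in electronic energy above the minimum at the reactant end of the path at ωB97M-V/def2-TZVP//B3LYP-D3(BJ)/def2-SVP in the gas phase of the hydroxy member lies 9.8 kcal/mol below that of the methyl member.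

I turn to the two transition states. The bond orders are of Wiberg's kind, in the IAO basis and the charges are IAO charges, at B3LYP-D3(BJ)/def2-SVP. The varied group stands on N2. The bond that N2 forms is my next question. N2-C5 at the transition state of the hydroxy member, 1.98 Å, is shorter than that bond at the transition state of the methyl member, 2.04 Å. The bond that N2 gives up comes next, along with the charge at the far end of the new bond. The two members are about the same in the N2-C4 distance and the charge on C5, all at the transition state.

I stay inside each member now and compare its two bonds. N2-C5 at the transition state of the hydroxy member, 1.98 Å, is longer than N2-C4, 1.50 Å. At the transition state of the hydroxy member, N2-C5 is further along than N2-C4. N2-C4 at the transition state of the methyl member, 1.51 Å, is shorter than N2-C5, 2.04 Å. I place both saddle points on the path: the transition state is early in both members.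

Then the charge on N2, the atom that carries the varied group. The charge on N2 at the transition state of the hydroxy member, -0.10 e, is more positive than that at the transition state of the methyl member, -0.29 e.

Where does the step end? The reaction energy in electronic energy between the minima at the two ends of the path at ωB97M-V/def2-TZVP//B3LYP-D3(BJ)/def2-SVP in the gas phase for the hydroxy member, 27.0 kcal/mol, is lower than that for the methyl member, 35.7 kcal/mol.

One more check on the barriers, with the energies of the geometry step. The methyl member has a barrier of 62.3 kcal/mol in electronic energy above the minimum at the reactant end of the path at B3LYP-D3(BJ)/def2-SVP in the gas phase for the methyl member. The hydroxy member has a barrier of 52.9 kcal/mol in electronic energy above the minimum at the reactant end of the path at B3LYP-D3(BJ)/def2-SVP in the gas phase for the hydroxy member.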